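Look at the two molecules as drawn before anything else. The first partner is `C[C:8](=[CH:5]N)[CH3:2]`. Its carbon C5 carries the amino group and is doubly bonded to C8, and C8 carries two methyl groups. One of those methyl carbons is C2, and H2 sits on it. The second partner is `C=[C:9]=[O:3]`, in which C9 is doubly bonded to O3 on one side and to a methylene end on the other. The product is `C=C(C)C(N)C(=C)O`.

Which bonds have to change? C5-C9 forms, and so does O3-H2. C2-H2 breaks. In the drawing C5-C8 drops to a single bond, C8-C2 rises to a double bond, and C9-O3 drops to a single bond. Count the atoms involved, H2, C2, C8, C5, C9 and O3, and you have a ring of six atoms at the transition state.

What would you say from the structures alone? A forecaster who saw nothing else tried it. The forecaster reasoned that C9 would be strongly electrophilic, so that the alkene should push into it and start the carbon-carbon bond before the hydrogen moves. The forecaster judged the hydrogen transfer to be the more demanding motion, since the methyl group would have to rotate into alignment and O3 would have to become basic enough. It reasoned that this should happen only once the carbon-carbon bond has come a good way. The transition state was expected to be central in the overall change, and the hydrogen shift was expected to come as a distinct second stage behind the saddle point. For the cost, the forecaster argued that such a reaction should be costly for an ordinary alkene, but that these two partners should bring the barrier down.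

Now walk the path with me. Two conventions come with us: by bond order is meant the Wiberg bond order in the IAO basis, and energies are given in electronic energy at B3LYP-D3(BJ)/def2-SVP in the gas phase, unless something else is named, and a barrier is counted from the complex of the two partners.

Where do the three bonds of the transfer stand at the reactant end? Keep your eye on the gap between C5 and C9 and on H2: 2% into the stretch of the path in which the bonds change, the electronic energy at B3LYP-D3(BJ)/def2-SVP in the gas phase stands at 8.1 kcal/mol above the complex of the two partners; C5-C9 is 2.40 Å long (bond order 0.10), O3-H2 is 2.10 Å long (0.02), C2-H2 is 1.11 Å long (0.92).

Next, go to the middle of the stretch and look at the same three pairs of atoms. There, 50% into that stretch the energy stands at 25.6 kcal/mol; C5-C9 is 1.83 Å long (bond order 0.49), O3-H2 is 1.71 Å long (0.12), C2-H2 is 1.15 Å long (0.79).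

Where is the top? In the calculation the transition state lies at 65% of the stretch of the path in which the bonds change. On its character, the blind forecast that the transition state would be central holds: judged by how far the bond changes have come, the transition state is central.

Do the bonds move one by one? The forecast that C5-C9 would change before O3-H2 along the path holds: along the path C5-C9 changes before O3-H2. As to the hydrogen's old bond, along the path C5-C9 changes before C2-H2.

And how is the path divided? The blind forecast that the path would run in two stages does not hold: the path runs in one stage.

That leaves the height. The climb to the saddle point comes out as a 29.1 kcal/mol barrier in electronic energy above the complex of the two partners at B3LYP-D3(BJ)/def2-SVP in the gas phase. Beside it stands a 32.4 kcal/mol barrier in electronic energy above the complex of the two partners at ωB97M-V/def2-TZVP//B3LYP-D3(BJ)/def2-SVP in the gas phase. For the number put forward from the structures, the blind forecast of 27.0 kcal/mol for the barrier in electronic energy above the complex of the two partners at B3LYP-D3(BJ)/def2-SVP in the gas phase was 2.1 kcal/mol too low.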